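Put yourself where the forecaster stood. You get the structures, the bonds that change, the level, the medium and the question; you get no number from the calculation, neither an energy nor a length. Here is the step as drawn: `CC(C)(C)OC(=O)[C:6]([CH2:7][O:9][CH:5]=[CH2:2])=[CH2:1]>>CC(C)(C)OC(=O)[C:6](=[CH2:7])[CH2:1][CH2:2][CH:5]=[O:9]`. The step drawn here, read from left to right, is a Claisen-type [3,3]-sigmatropic rearrangement of an allyl vinyl or allyl aryl ether, sulfide or amine.

What can you read off it? Start at C1, the methylene end of the double bond to C6. C6 carries the ester group and is joined to C7, a methylene that holds the ether oxygen O9. O9 is joined to C5, and C5 is double-bonded to the methylene C2. Walk that chain and you count six atoms, C1, C6, C7, O9, C5 and C2, with C1 and C2 at its two ends. C2-C1 forms and O9-C7 breaks. C5-O9 rises to a double bond, and so does C7-C6, while C2-C5 and C6-C1 drop to single bonds. The oxygen ends up in an aldehyde, and the ester group stays on C6.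

How high should the climb be? The forecaster reasoned that the ester group would stay conjugated with a double bond on both sides of the step. It expected that group, on the central carbon of the allyl part, neither to help nor to hurt the transition state strongly. The barrier should therefore lie close to that of the unsubstituted parent, perhaps slightly lowered by polarisation from the ester.

And the lengths? The forecaster expected the breaking carbon-oxygen bond to be clearly stretched beyond its equilibrium value, and it expected the forming carbon-carbon bond to be still long. Where on the path would the saddle point lie? The forecaster judged that bond making and bond breaking would both be partial and comparable in progress, so it concluded that the transition state should stand in the middle of the path.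

Now to the calculation. Here the level is ωB97M-V/def2-TZVP//B3LYP-D3(BJ)/def2-SVP in the gas phase, energies are told in electronic energy and a barrier is measured from the reactant at its lowest located minimum, save where something else is named. How high is the climb, then? The calculation gives a 29.6 kcal/mol barrier at ωB97M-V/def2-TZVP//B3LYP-D3(BJ)/def2-SVP in the gas phase, in electronic energy, above the reactant at its lowest located minimum. The blind forecast of 28.0 kcal/mol for the barrier in electronic energy above the reactant at its lowest located minimum at ωB97M-V/def2-TZVP//B3LYP-D3(BJ)/def2-SVP in the gas phase lies 1.6 kcal/mol under the calculated value and counts as a hit. Across the whole step comes a reaction energy of -18.1 kcal/mol at ωB97M-V/def2-TZVP//B3LYP-D3(BJ)/def2-SVP in the gas phase, in electronic energy, between the reactant and the product, each at its lowest located minimum. The path runs in one stage.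

Next, the new carbon-carbon bond. For it, the calculation locates a C2-C1 distance of 1.55 Å at the product end of the path and a C2-C1 distance of 2.23 Å at the transition state. The forecast of 2.25 Å for C2-C1 is 0.02 Å longer than the calculated value and counts as a hit. Turning to the carbon-oxygen bond, you find an O9-C7 distance of 1.42 Å at the reactant end of the path and an O9-C7 distance of 1.82 Å at the transition state. The forecast of 1.92 Å for O9-C7 is 0.10 Å longer than the calculated value and counts as a hit.

What motion carries the molecule across the saddle point? At that point the reacting atoms form a ring of six atoms, in a chair. The optimised structure has a single imaginary frequency of 529i cm-1. Of the stretching of the two forming and breaking bonds in the imaginary mode, C2-C1 makes up 37%, and of the stretching of the two forming and breaking bonds in the imaginary mode, O9-C7 makes up 63%.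

What about the electrons? By bond order is meant the Wiberg bond order in the IAO basis, by charge the IAO charge, at B3LYP-D3(BJ)/def2-SVP. At the oxygen you see a charge of -0.33 e on O9 at the reactant end of the path and a charge of -0.40 e on O9 at the transition state. At the carbon it leaves, the calculation has a charge of -0.04 e on C7 at the reactant end of the path and a charge of -0.10 e on C7 at the transition state. Around the ring of reacting atoms, the saddle point has a C5-O9 bond order of 1.35 and a C7-C6 bond order of 1.30. Beside them stand a C2-C5 bond order of 1.51 and a C6-C1 bond order of 1.46.

How far have the bonds that form and break come? C2-C1 has made 37% of its change in bond order, and O9-C7 has made 46% of its change in bond order. On average the two forming and breaking bonds stand at 42% of their change in bond order. The blind forecast that the transition state would be central holds: the saddle point is central.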